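`N[C:6](=O)[NH:5]C[CH:4]=[CH2:3]`

Which bonds have to be made and broken among C6, C3, N5 and C4 in `N[C:6](=O)[NH:5]C[CH:4]=[CH2:3]>>N[C:6](=O)[CH2:3][CH:4]1C[NH:5]1`, and what barrier does the step carry? What changes in this step is this: a carbon-carbon bond forms, a carbon-nitrogen bond forms, a carbon-nitrogen bond breaks and a carbon-carbon double bond becomes a single bond; the class of this step holds steps that start from one molecule, taken from two public data sets and computed anew, that share one pattern of such changes with it. The class takes in which changing bonds share an atom and leaves out all else in a structure; in size the members go up to 10 non-hydrogen atoms. The reactant `[CH2:3]=[CH:4]C[NH:5][C:6](N)=O` is allylurea. C6 is its carbonyl carbon, bearing the oxygen and an amino group, and is bonded to N5. N5 bears one hydrogen and a methylene group, and that methylene joins N5 to C4. C4 bears one hydrogen and is double-bonded to C3, the terminal methylene end of the chain. The bond C6-C3 forms and the bond N5-C4 forms, while N5-C6 breaks and C4-C3 drops to a single bond. At the saddle point the reacting atoms C3, C4, N5 and C6 form a ring of four atoms. The product `N[C:6](=O)[CH2:3][CH:4]1C[NH:5]1` has a new three-membered ring of N5, C4 and the methylene carbon, an aziridine, with one hydrogen on N5. C3 is now a methylene group between that ring and C6, which bears the oxygen and the amino group as a primary amide. Electronic energies in the gas phase, barriers from the minimum at the reactant end of the path; both levels on geometries from B3LYP-D3(BJ)/def2-SVP. At M06-2X/def2-TZVP this step's barrier is 78.6 kcal/mol, at ωB97M-V/def2-TZVP 78.5 kcal/mol: a move by -0.1 kcal/mol. Among the 182 steps of its class computed alike the median move is -1.1 kcal/mol; between -2.2 kcal/mol and -0.2 kcal/mol lie eight of ten: this step lies over the upper end of that span. In eight of ten or more of these steps the class's median, added to the barrier at M06-2X/def2-TZVP, gave the barrier at ωB97M-V/def2-TZVP to within 1.1 kcal/mol: on a next step of the class computed alike allow for that much. Left as it stands, this step's 78.6 kcal/mol at M06-2X/def2-TZVP lies 0.1 kcal/mol from its barrier at ωB97M-V/def2-TZVP; once the median is added the distance is 1.0 kcal/mol (the sum: 77.5 kcal/mol): within the allowance; here the barrier at M06-2X/def2-TZVP taken as it is lies nearer than the sum; the allowance is the greater distance from the median to an end of the span, so a step past the end nearer the median may still lie within it. This step is itself among the 182 steps counted.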